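Question: which bonds change in the step `CC(=O)[N-:8]/[N+:6](C)=[N:9]/C.C[C:1]#[CH:2]>>CC(=O)[N:8]1[N:6](C)[N:9](C)[CH:2]=[C:1]1C`, how does its computed barrier stand in its class, and what margin goes with a further step of that class?

The step drawn here, read from left to right, is a 1,3-dipolar cycloaddition of an azimine to an alkyne.

The bonds to be made are N9-C2 and N8-C1, and neither partner loses an atom. N9-N6 drops to a single bond, and C2-C1, the triple bond of the alkyne, drops to a double bond. The azimine is an open chain of three nitrogens, N8, N6 and N9. N8, at one end of that chain, carries an acetyl group and the formal negative charge. N6, the middle atom, carries a methyl group and the formal positive charge, and the drawn double bond joins it to N9. N9, at the other end, carries a methyl group. The alkyne is propyne: C1 carries a methyl group and meets N8, while C2 carries a hydrogen and meets N9. The product is a five-membered ring with three adjacent nitrogens and no formal charges.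

The structures are the gas-phase ones throughout, and a solvent model is laid on them in single-point calculations; each barrier stands above the separated molecules; the barriers told here are electronic energies, all at B3LYP-D3(BJ)/def2-SVP. This step's barrier stands at 5.6 kcal/mol in the gas phase and at 8.0 kcal/mol in a conductor-like polarizable continuum model of toluene, a shift of +2.4 kcal/mol with the change of medium. In the class as counted, 406 steps, eight of ten shifts lie from +0.8 kcal/mol to +3.3 kcal/mol, around a median of +2.0 kcal/mol; this step, itself counted, lies within that span. If a further step of this class is in question, the barrier in the gas phase plus 2.0 kcal/mol serves as the estimate of the one in the conductor-like model of toluene; the margin that goes with the estimate is 1.3 kcal/mol, the span's greatest distance from the median; the margin takes up the spread of the shift: how near a continuum model comes to a real solvent is another matter; more than half of the median shift is margin here (1.3 kcal/mol of 2.0 kcal/mol): the direction carries to a further step, the size much less so. Carried out on this step, the rule gives 5.6 kcal/mol plus 2.0 kcal/mol, that is 7.6 kcal/mol; in the conductor-like model of toluene the calculation finds 8.0 kcal/mol; the two lie 0.4 kcal/mol apart, inside the margin; the barrier in the gas phase, left as it is, lies 2.4 kcal/mol from the value computed in the conductor-like model of toluene.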